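`O=c1o[cH:7][c:4](-c2ccccc2)[cH:3][cH:1]1.[CH:2]#[CH:5]>>O=C1O[C@H:7]2[C:4](c3ccccc3)=[CH:3][C@@H:1]1[CH:2]=[CH:5]2`

`O=c1o[cH:7][c:4](-c2ccccc2)[cH:3][cH:1]1.OC[C:2]#[CH:5]>>O=C1O[C@@H:7]2[C:4](c3ccccc3)=[CH:3][C@H:1]1[C:2](CO)=[CH:5]2`

The two reactions drawn here belong to one class: read from left to right, each is a Diels-Alder reaction of a 2-pyrone with an alkyne.

The single change sits on C2 of the alkyne: the hydrogen member has a hydrogen there, the hydroxymethyl member a hydroxymethyl group. The partner is therefore ethyne in the hydrogen member and propargyl alcohol in the hydroxymethyl member. Each has the triple bond C2-C5, and C5 carries a hydrogen in both.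

The pyrone is shared by the two members. It is a six-membered lactone ring. Going round from the carbonyl carbon: C1, C3, C4 with a phenyl group on it, C7, then the ring oxygen, which is bonded back to the carbonyl carbon.

In both members two bonds form, C1-C2 and C7-C5, and none breaks as drawn. The changed group therefore stands directly on a reacting atom: C2 is the alkyne carbon that gains the new bond to C1. In the same step C3-C4 rises to a double bond, C1-C3 and C4-C7 each drop to a single bond, and C2-C5 is left as a double bond.

Each product is a bridged bicyclic lactone. C1 and C7 are the bridgeheads, joined by three two-atom bridges: the carbonyl carbon with the ring oxygen, C3 with C4, and C2 with C5.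

The geometries come from B3LYP-D3(BJ)/def2-SVP for both levels; every barrier below is an electronic energy in the gas phase; the two barriers have one kind of zero: the separated molecules; gaps of 1.0 kcal/mol or less are left uncalled.

At B3LYP-D3(BJ)/def2-SVP the calculation gives 17.6 kcal/mol for the hydrogen member and 15.3 kcal/mol for the hydroxymethyl member: the hydroxymethyl member has the lower one, by 2.3 kcal/mol.

The barriers at ωB97M-V/def2-TZVP are 21.4 kcal/mol for the hydrogen member and 19.4 kcal/mol for the hydroxymethyl member; between the two lies a gap of 2.0 kcal/mol, the hydroxymethyl member being the lower.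

Going from B3LYP-D3(BJ)/def2-SVP to ωB97M-V/def2-TZVP, the barrier of the hydrogen member moves by +3.8 kcal/mol, that of the hydroxymethyl member by +4.1 kcal/mol; the gap, the hydroxymethyl member's barrier less the hydrogen member's, goes from -2.3 kcal/mol to -2.0 kcal/mol: a move of 0.3 kcal/mol.

Across 533 counted pairs of 315 reactions in this class, by size, the median move is 4.6 kcal/mol for a barrier and 0.6 kcal/mol for a gap, and eight gaps of ten move by 1.4 kcal/mol or less; of the 344 pairs whose gap is called at B3LYP-D3(BJ)/def2-SVP, the order is kept at ωB97M-V/def2-TZVP by 251, turned round by 14 and too close to call for 79; this pair is one of those counted.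

If a further pair of this class is in question, carry the gap over from B3LYP-D3(BJ)/def2-SVP to ωB97M-V/def2-TZVP unchanged and allow 1.4 kcal/mol, which covers eight cases of ten; against a gap's 0.6 kcal/mol, a barrier's own median move is 4.6 kcal/mol: twice as much or more; how true either level is lies outside these numbers.

Here the gap moves by 0.3 kcal/mol and so lies within the 1.4 kcal/mol that eight of ten keep; the pair's order holds: the hydroxymethyl member has the lower barrier at B3LYP-D3(BJ)/def2-SVP and at ωB97M-V/def2-TZVP.

How often such an estimate holds was counted on some computed cases of the class; for further cases it may hold less often.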